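I start with the drawings. One diene is `O=[N+]([O-])/[CH:1]=[CH:7]/[CH:3]=[CH2:6]`, with a nitro group on C1. The other is `[CH2:1]=[CH:7][CH:3]=[CH2:6]`, with a hydrogen in that place. Both meet the aldehyde `c1coc(C[CH:9]=[O:2])c1`, whose C9 carries a furylmethyl group and whose O2 is the carbonyl oxygen. I write the step out for the nitro member: `O=[N+]([O-])/[CH:1]=[CH:7]/[CH:3]=[CH2:6].c1coc(C[CH:9]=[O:2])c1>>O=[N+]([O-])[C@H:1]1[CH:7]=[CH:3][CH2:6][O:2][C@@H:9]1Cc1ccco1`. C1-C9 forms and C6-O2 forms, so a six-membered ring closes. C9-O2 drops to a single bond. C1-C7 and C3-C6 drop to single bonds. C7-C3 rises to a double bond. The changed group sits directly on an atom that gains a bond.

The forecaster judged the nitro group a strong acceptor conjugated with the whole diene. It reasoned that the aldehyde oxygen would then act as a donor toward C6. The forecaster expected charge to drift toward the nitro group at the transition state, and it expected that charge transfer to stabilise the saddle point. The forecaster thought the partners of the hydrogen member poorly matched in either direction. It expected the nitro member to have the lower barrier, and it guessed the size of the gap.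

Here the level is ωB97M-V/def2-TZVP//B3LYP-D3(BJ)/def2-SVP in the gas phase, energies are told in electronic energy and a barrier is measured from the separated molecules, save where something else is named. Each member's transition state is the exo one; the endo paths are not compared here. On the ordering, the blind forecast that the nitro member would have the lower barrier holds: the barrier in electronic energy above the separated molecules at ωB97M-V/def2-TZVP//B3LYP-D3(BJ)/def2-SVP in the gas phase for the nitro member, 21.6 kcal/mol, is lower than that for the hydrogen member, 24.7 kcal/mol. The blind forecast of 3.0 kcal/mol for the gap by which the nitro member would lie below the other, both barriers taken in electronic energy above the separated molecules at ωB97M-V/def2-TZVP//B3LYP-D3(BJ)/def2-SVP in the gas phase, came out 0.1 kcal/mol too small, which counts as a hit. I note the step from one member to the other: the barrier in electronic energy above the separated molecules at ωB97M-V/def2-TZVP//B3LYP-D3(BJ)/def2-SVP in the gas phase of the nitro member lies 3.1 kcal/mol below that of the hydrogen member.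

Now the transition states. Bond orders are Wiberg bond orders in the IAO basis and charges are IAO charges, at B3LYP-D3(BJ)/def2-SVP. The nitro group stands on C1. The bond to ask about is C1-C9. C1-C9 at the transition state of the hydrogen member, 2.05 Å, is shorter than that bond at the transition state of the nitro member, 2.17 Å. Then the bond at the other end of the diene: C6-O2 at the transition state of the nitro member, 1.93 Å, is shorter than that bond at the transition state of the hydrogen member, 2.05 Å. Inside the nitro member, at the transition state of the nitro member, C6-O2 and C1-C9 are about equally far along. On the path as a whole, the transition state is central in both members.

Now the charges on the reacting atoms. I begin where the group sits: the charge on C1 at the transition state of the nitro member, -0.15 e, is more positive than that at the transition state of the hydrogen member, -0.29 e. Then the other diene end: the charge on C6 at the transition state of the nitro member, -0.09 e, is more positive than that at the transition state of the hydrogen member, -0.12 e. The carbonyl carbon comes next: the charge on C9 at the transition state of the hydrogen member, 0.17 e, and that at the transition state of the nitro member, 0.18 e, are about the same. I finish with the oxygen: the charge on O2 at the transition state of the nitro member, -0.40 e, is more positive than that at the transition state of the hydrogen member, -0.45 e.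

Where does the step end? The reaction energy in electronic energy between the separate, relaxed molecules of the two sides at ωB97M-V/def2-TZVP//B3LYP-D3(BJ)/def2-SVP in the gas phase for the hydrogen member, -29.4 kcal/mol, is lower than that for the nitro member, -28.3 kcal/mol. Next comes a second pair of barriers: the barrier in electronic energy above the separated molecules at B3LYP-D3(BJ)/def2-SVP in the gas phase for the hydrogen member, 19.4 kcal/mol, is higher than that for the nitro member, 15.2 kcal/mol.

Does the C6-O2 distance at the transition state go along with the barrier in this pair?

In this pair the lower barrier in electronic energy above the separated molecules at ωB97M-V/def2-TZVP//B3LYP-D3(BJ)/def2-SVP in the gas phase goes with the shorter C6-O2 distance at the transition state.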